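The ring of atoms in which the bonds change belongs to the reactant, an imine built on a cyclobutene, and the product is an open chain: `[H]/N=[C:8]1\[CH:6]=[C:9](C)[CH2:1]1>>C[C:9]([CH:6]=[C:8]=N)=[CH2:1]`. A carbon-carbon bond breaks, two carbon-carbon single bonds become double bonds and a carbon-carbon double bond becomes a single bond: this step and the other members of its class, steps that start from one molecule, taken from a public data set and computed anew, share this pattern of bonds. Of a structure only the changing bonds, and which of them have an atom in common, decide on membership; 10 non-hydrogen atoms is the largest member's size.

What does the ring hold as drawn? Four carbon atoms, joined in the sequence C1, C8, C6, C9 and back to C1. C1 is a methylene group. C8 carries the imine: a double bond out of the ring to a nitrogen that bears one hydrogen. C6 bears one hydrogen and is joined to C9 by the ring's double bond. C9 carries a methyl group.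

Which bonds change, and how? All four bonds of the ring take part. C1-C8 breaks, and the ring opens. C1-C9 rises to a double bond, C9-C6 drops to a single bond, and C8-C6 rises to a double bond. At the transition state C1, C8, C6 and C9 form a ring of four atoms.

What is new in the product? C1 is now the methylene end of a double bond to C9. C8 stands between two double bonds, one to C6 and one to the nitrogen, the arrangement of a ketenimine.

Both barriers count from the minimum at the reactant end of the path, at B3LYP-D3(BJ)/def2-SVP, with geometries and harmonic frequencies of that level, as an ideal gas at 298.15 K and 1 atm; in this class one molecule passes through the saddle point. To reach a free energy of activation the electronic barrier is corrected for zero-point energy, for thermal enthalpy and, through minus the temperature times its change, for entropy. This step's barrier: 35.3 kcal/mol in electronic energy, 32.2 kcal/mol in free energy; the correction is -3.1 kcal/mol. One molecule keeps its translation and nearly all its rotation: the entropy term alone comes to -0.9 kcal/mol. Counted over 35 of the class's steps, the correction has a median of -1.6 kcal/mol; the middle four fifths reach from -2.6 kcal/mol to -1.0 kcal/mol; the step told here lies under that range. The rule to carry over: electronic barrier less 1.6 kcal/mol gives the barrier in free energy, within 1.0 kcal/mol for at least four in five counted steps. The rule's answer for this step is 33.7 kcal/mol, the calculated barrier 32.2 kcal/mol; they part by 1.5 kcal/mol: outside the margin.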